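For the step `C[c:8]1[n:6][n:9][o:5][cH:7]1>>C[C:8](=[N+:6]=[N-:9])[CH:7]=[O:5]`, how high is the barrier, and how far does that number differ from one level of theory to another?

O5-N9 is the one bond that breaks, and no bond forms between atoms that were apart. Three bonds change order in the same step: C8-N6 rises to a double bond, C7-O5 rises to a double bond, and C8-C7 drops to a single bond. The reactant is a five-membered ring of two carbons, two nitrogens and one oxygen, with a methyl group on one of the carbons. The product has no ring: C8 carries the methyl group, N6 bears a positive formal charge, N9 at the chain end bears a negative one, and C7 keeps its hydrogen beside O5.

The calculation located the saddle point and the minima on both sides at B3LYP-D3(BJ)/def2-SVP; every other level here is a single point on those geometries. How high does the saddle point stand above the ring at the level of the geometry? What energy separates the two ends of the step? And how far does each other level shift the barrier?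

What follows is electronic energy at B3LYP-D3(BJ)/def2-SVP in the gas phase wherever nothing else is named, with each barrier counted from the minimum at the reactant end of the path. The ring has to pass a 3.3 kcal/mol barrier in electronic energy above the minimum at the reactant end of the path at B3LYP-D3(BJ)/def2-SVP in the gas phase to open. For the whole step the calculation finds a reaction energy in electronic energy between the minima at the two ends of the path at B3LYP-D3(BJ)/def2-SVP in the gas phase that comes to -6.6 kcal/mol.

The single point at B3LYP/def2-SVP comes next. It yields a 3.5 kcal/mol barrier in electronic energy above the minimum at the reactant end of the path at B3LYP/def2-SVP//B3LYP-D3(BJ)/def2-SVP in the gas phase. For the whole step the same single point returns a reaction energy in electronic energy between the minima at the two ends of the path at B3LYP/def2-SVP//B3LYP-D3(BJ)/def2-SVP in the gas phase that comes to -6.6 kcal/mol. Set against B3LYP-D3(BJ)/def2-SVP, B3LYP/def2-SVP//B3LYP-D3(BJ)/def2-SVP moves the barrier, counted from the minimum at the reactant end of the path, by 0.2 kcal/mol, which counts as about the same, both in electronic energy in the gas phase.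

The remaining two levels share a second basis set, and they are taken one functional after the other. The single point at M06-2X/def2-TZVP yields a 9.9 kcal/mol barrier in electronic energy above the minimum at the reactant end of the path at M06-2X/def2-TZVP//B3LYP-D3(BJ)/def2-SVP in the gas phase. For the whole step it returns a reaction energy in electronic energy between the minima at the two ends of the path at M06-2X/def2-TZVP//B3LYP-D3(BJ)/def2-SVP in the gas phase that comes to -3.4 kcal/mol. Set against B3LYP-D3(BJ)/def2-SVP, M06-2X/def2-TZVP//B3LYP-D3(BJ)/def2-SVP raises the barrier, counted from the minimum at the reactant end of the path, by 6.6 kcal/mol, both in electronic energy in the gas phase.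

The single point at ωB97M-V/def2-TZVP closes the series with an 8.8 kcal/mol barrier in electronic energy above the minimum at the reactant end of the path at ωB97M-V/def2-TZVP//B3LYP-D3(BJ)/def2-SVP in the gas phase. For the whole step it returns a reaction energy in electronic energy between the minima at the two ends of the path at ωB97M-V/def2-TZVP//B3LYP-D3(BJ)/def2-SVP in the gas phase that comes to -0.3 kcal/mol. Set against B3LYP-D3(BJ)/def2-SVP, ωB97M-V/def2-TZVP//B3LYP-D3(BJ)/def2-SVP raises the barrier, counted from the minimum at the reactant end of the path, by 5.5 kcal/mol, both in electronic energy in the gas phase.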